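Bonds to make, read off the labels in `CC(=O)[C:8](C)=[N+:2]=[N-:7].CC/[CH:4]=[N:9]/C>>CC[C@H:4]1[C@:8](C)(C(C)=O)[N:2]=[N:7][N:9]1C`: C8-C4 and N7-N9. Nothing is drawn as breaking outright. C8-N2 drops to a single bond, and C4-N9 drops to a single bond.

Now the partners, so I can find these atoms again later. In `CC(=O)[C:8](C)=[N+:2]=[N-:7]` C8 is the diazo carbon: it carries a methyl group and the acetyl group, and it is doubly bonded to N2. N2 holds the formal plus charge and the terminal N7 holds the formal minus charge. In `CC/[CH:4]=[N:9]/C` C4 carries an ethyl group and one hydrogen, and it is doubly bonded to N9, which carries a methyl group. Each new bond joins one atom of each partner: C8 of the diazo compound goes to C4 of the imine, and N7 of the diazo compound goes to N9 of the imine. In `CC[C@H:4]1[C@:8](C)(C(C)=O)[N:2]=[N:7][N:9]1C` N2 is still joined to both C8 and N7, so a ring closes, and it has five atoms: C4, C8, N2, N7, N9. The formal charges are gone from the drawing, N2 and N7 are drawn doubly bonded, and C4 and C8 are stereocentres.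

The step drawn here, read from left to right, is a 1,3-dipolar cycloaddition of a diazo compound to an imine.

The conventions for these notes come next: unless the sentence names something else, read every energy as electronic energy at B3LYP-D3(BJ)/def2-SVP in the gas phase and every barrier as measured from the complex of the two partners. Same for the bonds: the charges are IAO charges and the bond orders are of Wiberg's kind, in the IAO basis.

Gaps to watch are C8-C4 and N7-N9. 1% of the way along the stretch of the path in which the bonds change, the electronic energy at B3LYP-D3(BJ)/def2-SVP in the gas phase lies 14.7 kcal/mol above the complex of the two partners; C8-C4 measures 2.61 Å (bond order 0.06), N7-N9 measures 2.50 Å (0.05).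

Where does the transition state lie? The transition state lies at 44% of the stretch of the path in which the bonds change.

What does the progress of the bond changes say about it? Judged by how far the bond changes have come at the transition state, 40% on average (under 40% early, over 60% late), the transition state is central; the per cent of the stretch says where it lies on the way, which is another measure.

How high is that saddle point? The calculation has a barrier of 29.5 kcal/mol at B3LYP-D3(BJ)/def2-SVP in the gas phase, in electronic energy, above the complex of the two partners. Beside it stands a barrier of 29.9 kcal/mol at ωB97M-V/def2-TZVP//B3LYP-D3(BJ)/def2-SVP in the gas phase, in electronic energy, above the complex of the two partners.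

At the saddle point the reacting atoms form a ring of five atoms, and the non-reacting carbonyl group on C8 is s-trans. The path runs in one stage.

Back to the gaps C8-C4 and N7-N9. 50% of the way along the stretch of the path in which the bonds change, the electronic energy at B3LYP-D3(BJ)/def2-SVP in the gas phase lies 28.9 kcal/mol above the complex of the two partners; C8-C4 measures 2.03 Å (bond order 0.55), N7-N9 measures 1.98 Å (0.49).

At 50% of that stretch the path is not yet at its end: the energy there lies 38.6 kcal/mol above the minimum at the product end of the path. The step carries a -9.7 kcal/mol reaction energy at B3LYP-D3(BJ)/def2-SVP in the gas phase, in electronic energy, between the minima at the two ends of the path.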